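Question: for the step `[H]/N=[C:7](N)\[N+:9](N(C)C)=[C-:3]\C>>[H]/N=[C:7](N)\[C:3](C)=[N:9]\N(C)C`, what did a forecast from the structures alone say about the barrier, the two changing bonds and the transition state, and what does the calculation give?

The forecaster could see the drawn reactant `[H]/N=[C:7](N)\[N+:9](=[C-:3]\C)N(C)C`, the drawn product `[H]/N=[C:7](N)\[C:3](C)=[N:9]\N(C)C`, the list of bonds that change, and the method to be used. It could see no energy, no distance and no bond order of the calculation. As drawn, the reactant has a formal positive charge on N9 and a formal negative charge on C3, and the two atoms are joined by a double bond. N9 also carries the dimethylamino group and the carbon C7. C7 bears an amino group and an imine nitrogen, and C3 bears a methyl group. In the product no formal charges remain, C7 is attached to C3, and the double bond between C3 and N9 stays in the drawing. Between the two drawings C7-N9 breaks and C7-C3 forms. Three atoms take part, so the reacting atoms make a three-membered ring at the saddle point.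

The forecaster reasoned that C7 offers a low empty orbital on its double bond to the imine nitrogen. It reasoned that the electron pair on C3 could be fed into that orbital while C7-N9 loosens. The forecaster pictured the shift as an addition of C3 to C7 with the nitrogen then expelled, and it expected this to be easier than the shift of a plain alkyl group. In the forecaster's view the two amino-type groups would stabilise the departing nitrogen and the bridging carbon. The forecaster concluded that the barrier should be moderate. The forecaster expected a genuine bridged structure, with C7-C3 still long and C7-N9 clearly stretched. The forecaster judged that the transition state would be central.

Now the geometry of the saddle point. The calculation gives lengths of 1.66 Å for C7-N9 and 1.87 Å for C7-C3 at the transition state. For what comes next, by bond order is meant the Wiberg bond order in the IAO basis, by charge the IAO charge, at B3LYP-D3(BJ)/def2-SVP on the data set's geometries. The calculation finds a C7-N9 bond order of 0.58 at the transition state and a C7-C3 bond order of 0.45. On how far each has changed: C7-N9 has made 38% of its change in bond order, and C7-C3 has made 45% of its change in bond order. As a single figure, on average the two forming and breaking bonds stand at 41% of their change in bond order. The charges at the three ring atoms come out as C3 with a charge of -0.01 e, C7 with a charge of 0.36 e and N9 with a charge of -0.11 e.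

The remaining question is how high the saddle point stands. On the convention: energies are given in electronic energy at B3LYP-D3/TZVP in the gas phase, unless something else is named, and a barrier is counted from the reactant as the data set optimised it on its own. The energies are the RGD1 data set's own, at B3LYP-D3/TZVP; the set assigned the saddle point to this reaction with a trained classifier and reports no path followed from it at a DFT level; bond orders and charges are ours, at B3LYP-D3(BJ)/def2-SVP on the data set's geometries. The data set lists this step in the opposite direction: the side told here as the reactant is the one that it lists as the product, and the barrier told here is counted from the data set's own energies of the saddle point and of that side. The calculation gives a 38.2 kcal/mol barrier in electronic energy at B3LYP-D3/TZVP in the gas phase (above the reactant as the data set optimised it on its own). For the two sides it gives a -44.8 kcal/mol reaction energy in electronic energy at B3LYP-D3/TZVP in the gas phase (between the molecules of the two sides, each as the data set optimised it on its own). For the way back it gives a reverse barrier in electronic energy at B3LYP-D3/TZVP in the gas phase (above the product as the data set optimised it on its own) that comes to 83.1 kcal/mol.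

The verdicts come item by item. On the barrier: the blind forecast of 22.0 kcal/mol for the barrier in electronic energy at B3LYP-D3/TZVP in the gas phase (above the reactant as the data set optimised it on its own) was 16.2 kcal/mol too low. On the breaking bond: the blind forecast of 1.80 Å for C7-N9 at the transition state was 0.14 Å too long, which counts as a hit. On the forming bond: the forecast of 2.05 Å for C7-C3 was 0.18 Å too long. On the position of the transition state: the blind forecast that the transition state would be central holds: this is a central transition state.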